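How high is the barrier for opening this three-membered ring, and how far does the number differ from level to level?

Start with the ring of six reacting atoms at the saddle point of `[H]/[N:1]=[CH:4]/C.O[C:7]1([CH3:9])C[CH2:5]1>>C[CH:4]([NH2:1])[CH2:5]C[C:7](O)=[CH2:9]`: N1, C4, C5, C7, C9 and H9. Take the two partners on the left side one at a time. In `[H]/[N:1]=[CH:4]/C`, N1 and C4 share a double bond, and C4 carries a methyl group. In `[CH3:9][C:7]1(O)C[CH2:5]1`, C7 carries the hydroxyl group and the methyl carbon C9, and C7 and C5 stand in a three-membered ring with one further methylene carbon. Now look at the open chain on the right side. C5-C4 forms and H9-N1 forms, while C7-C5 breaks and C9-H9 breaks. C7-C9 rises to a double bond, and C4-N1 drops to a single bond.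

Two questions are open. How high does the saddle point stand above the two separated molecules? And what does that height come to at each level we ask? A barrier is always a barrier at some level, and I name no level as the right one here. The saddle point and the minima on both sides were optimised at B3LYP-D3(BJ)/def2-SVP, the geometry's own level. Every other level here is a single point on those geometries. Energies are given in electronic energy at B3LYP-D3(BJ)/def2-SVP in the gas phase, unless something else is named, and a barrier is counted from the separated molecules. For this saddle point the calculation arrives at a barrier of 49.5 kcal/mol in electronic energy above the separated molecules at B3LYP-D3(BJ)/def2-SVP in the gas phase.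

Which level comes next? Let the names guide us, one after another. First in line comes a barrier of 56.9 kcal/mol in electronic energy above the separated molecules at B3LYP/def2-SVP//B3LYP-D3(BJ)/def2-SVP in the gas phase. Set against the starting level, going from B3LYP-D3(BJ)/def2-SVP to B3LYP/def2-SVP//B3LYP-D3(BJ)/def2-SVP, in electronic energy in the gas phase, raises the barrier, counted from the separated molecules, by 7.4 kcal/mol.

Two levels remain. The first brings a barrier of 60.7 kcal/mol in electronic energy above the separated molecules at M06-2X/def2-TZVP//B3LYP-D3(BJ)/def2-SVP in the gas phase. Measured the same way, going from B3LYP-D3(BJ)/def2-SVP to M06-2X/def2-TZVP//B3LYP-D3(BJ)/def2-SVP, in electronic energy in the gas phase, raises the barrier, counted from the separated molecules, by 11.2 kcal/mol. The second brings a barrier of 60.3 kcal/mol in electronic energy above the separated molecules at ωB97M-V/def2-TZVP//B3LYP-D3(BJ)/def2-SVP in the gas phase. For this last level, going from B3LYP-D3(BJ)/def2-SVP to ωB97M-V/def2-TZVP//B3LYP-D3(BJ)/def2-SVP, in electronic energy in the gas phase, raises the barrier, counted from the separated molecules, by 10.8 kcal/mol.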